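Study note on one boron shift. The forecaster could see the structures, the bonds that change, the level, the medium and what was asked; it could see no number from the calculation. The step as drawn: `CC(=O)c1ccc([B:9](C)[CH2:3][C:1]#[N:7])cc1>>CC(=O)c1ccc([B:9](C)[N:7]=[C:1]=[CH2:3])cc1`.

As drawn, from left to right, this step is a 1,3 shift of boron from carbon to nitrogen in alpha-boryl nitriles.

Reading the left side: B9 carries a methyl group, an aryl ring with an acetyl group para to boron, and the methylene carbon C3. C3 is bonded to C1, and C1 is joined to N7 by a triple bond. Reading the right side: B9 keeps its methyl group and its aryl ring, now sits on N7, and the chain runs through two double bonds from N7 over C1 to C3. At boron, B9-N7 forms and B9-C3 breaks. As drawn, C3-C1 rises to a double bond and C1-N7 drops to a double bond. C1 stays between C3 and N7, so boron has to cross from one end of the chain to the other. The acetyl group, the aryl ring and the methyl group look the same on both sides.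

The forecaster pictured a small ring through B9, C3, C1 and N7 at the transition state. The forecaster reasoned that the nitrogen lone pair should reach into the empty p orbital on boron as the boron-carbon bond weakened. It reasoned that the acetyl group should pull electron density from boron and speed the nitrogen attack. The forecaster assumed that the methyl group on boron would stay a spectator. The forecaster argued that the height of the barrier should come from closing that ring and breaking a strong boron-carbon bond. The forecaster expected B9-C3 to be stretched past its normal length at the transition state and B9-N7 to be still longer than in the product. It expected B9-N7 to be the shorter of the two at that point. It concluded that the transition state should be central.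

How high is the climb, then, and what do the bonds look like at the top?

Energies now. Unless something else is named, barriers are counted from the minimum at the reactant end of the path and given in free energy (harmonic, 1 atm), in the gas phase, at ωB97M-V/def2-TZVP//B3LYP-D3(BJ)/def2-SVP. The calculation gives a barrier of 26.8 kcal/mol at ωB97M-V/def2-TZVP//B3LYP-D3(BJ)/def2-SVP in the gas phase, in free energy (harmonic, 1 atm), above the minimum at the reactant end of the path. The blind forecast of 24.0 kcal/mol for the barrier in free energy (harmonic, 1 atm) above the minimum at the reactant end of the path at ωB97M-V/def2-TZVP//B3LYP-D3(BJ)/def2-SVP in the gas phase turned out 2.8 kcal/mol too low. The same path carries a reaction energy of -0.7 kcal/mol at ωB97M-V/def2-TZVP//B3LYP-D3(BJ)/def2-SVP in the gas phase, in free energy (harmonic, 1 atm), between the minima at the two ends of the path. The path runs in one stage, and its saddle point has a single imaginary frequency of 278i cm-1.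

Now the geometry, starting with the bond that breaks. Boron starts out on carbon, with B9-C3 measuring 1.61 Å at the reactant end of the path. Then the optimised structure has B9-C3 measuring 2.06 Å at the transition state. The forecast of 1.98 Å for B9-C3 turned out 0.08 Å too short, which counts as a hit.

On to the bond that forms. The same structure has B9-N7 measuring 1.71 Å. The forecast of 1.82 Å for B9-N7 turned out 0.11 Å too long, which counts as a hit. The product has B9-N7 measuring 1.40 Å at the product end of the path.

Next come charges and bond orders; the charges are IAO charges and the bond orders are of Wiberg's kind, in the IAO basis, at B3LYP-D3(BJ)/def2-SVP. Taking each atom in turn, the calculation sets B9 with a charge of 0.33 e at the reactant end of the path beside B9 with a charge of 0.31 e at the transition state. On the carbon side there is C3 with a charge of -0.41 e at the reactant end of the path next to C3 with a charge of -0.36 e at the transition state. On the nitrogen side there is N7 with a charge of -0.25 e at the reactant end of the path next to N7 with a charge of -0.25 e at the transition state.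

For the bonds at boron, the saddle point carries a B9-N7 bond order of 0.60 and a B9-C3 bond order of 0.44. Along the chain it carries a C3-C1 bond order of 1.38 and a C1-N7 bond order of 2.20.

How far have the bonds at boron come? B9-N7 has made 47% of its change in bond order. B9-C3 has made 61% of its change in bond order. On average the two forming and breaking bonds stand at 54% of their change in bond order, with a synchronicity of 0.87 at the transition state.

On to the motion across the saddle point. B9-N7 makes up 22% of the stretching of the two forming and breaking bonds in the imaginary mode, and B9-C3 makes up 78% of the stretching of the two forming and breaking bonds in the imaginary mode.

Last comes the position of the transition state on the path. The blind forecast that the transition state would be central holds: the saddle point is central.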